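`C/[CH:8]=[CH:9]\N[N:2](C)[C:1](=O)O`

Four atoms carry everything that changes here, and they close a ring of four at the transition state: C1, N2, C9 and C8. Before trusting any story about them, it pays to read the structures slowly. The reactant is `C/[CH:8]=[CH:9]\N[N:2](C)[C:1](=O)O`. In it N2 holds a methyl group, the carboxyl carbon C1 and a second nitrogen, and that second nitrogen is bonded to C9. C9 is joined to C8 by a double bond, and C8 carries a methyl group. The product is `C[C@@H:8]([C:1](=O)O)[C@@H:9]1N[N:2]1C`. There the carboxyl group stands on C8, and N2, the other nitrogen and C9 make up a ring of three atoms.

What has to happen can be read from the two drawings. C1-C8 forms. N2-C9 forms, which closes the small ring. N2-C1 breaks, so the carboxyl group leaves nitrogen for carbon. C9-C8 drops to a single bond.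

That much is bookkeeping. What remains open? Where on the path does the transition state lie? How far have the changing bonds come when the energy is at its top? How high is that top? Does the path have one stage or several?

To talk about any of this, two conventions have to be fixed. On the bonds: the charges are IAO charges and the bond orders are of Wiberg's kind, in the IAO basis. On the energies: what follows is electronic energy at B3LYP-D3(BJ)/def2-SVP in the gas phase wherever nothing else is named, with each barrier counted from the minimum at the reactant end of the path.

Now walk from the reactant end. The thing to look at is the pair of contacts across the ring, from C1 to C8 and from N2 to C9, set against the bond that still holds the carboxyl group on nitrogen. In the calculation, 25% into the stretch of the path in which the bonds change, the electronic energy at B3LYP-D3(BJ)/def2-SVP in the gas phase stands at 66.8 kcal/mol above the minimum at the reactant end of the path; C1-C8 is 2.20 Å long (bond order 0.17), N2-C9 is 1.92 Å long (0.16), N2-C1 is 1.48 Å long (0.89).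

The next thing to know is where the top is. Along the computed path, the transition state lies at 40% of the stretch of the path in which the bonds change. Is that a matter of position only, or of the bonds as well? Judged by how far the bond changes have come, the transition state is central. The height of the top is the number a sceptic asks for next, and the path yields a 77.6 kcal/mol barrier in electronic energy above the minimum at the reactant end of the path at B3LYP-D3(BJ)/def2-SVP in the gas phase. One functional alone is a thin basis, and a second treatment on the same geometry returns a 74.6 kcal/mol barrier in electronic energy above the minimum at the reactant end of the path at ωB97M-V/def2-TZVP//B3LYP-D3(BJ)/def2-SVP in the gas phase.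

Which of the carbon-carbon contact and the old bond to nitrogen has come further at the saddle point? Here the bond orders speak: at the transition state, C1-C8 is further along than N2-C1. Each bond also has its own mark along the way: C1-C8 reaches half of its change at 39% of the stretch of the path in which the bonds change, and N2-C9 reaches half of its change at 40% of that stretch. For the bond that must go, N2-C1 reaches half of its change at 59% of that stretch.

Is there a resting place anywhere between the two ends? As computed, the path has a single stage.

What is left to inspect is the product side of the top. Look again at the same three distances, and above all at what still ties C1 to N2 once the carboxyl carbon has found C8. On that side, 75% into the stretch of the path in which the bonds change, the electronic energy at B3LYP-D3(BJ)/def2-SVP in the gas phase stands at 51.7 kcal/mol above the minimum at the reactant end of the path; C1-C8 is 1.58 Å long (bond order 0.88), N2-C9 is 1.45 Å long (0.93), N2-C1 is 1.85 Å long (0.36).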